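`CC[C:6]1=[CH:7][CH:3]=[CH:9]C1.FC(F)C[CH:2]=[O:8]>>CC[C@@:6]12C[C@@H:9]([CH:3]=[CH:7]1)[O:8][C@H:2]2CC(F)F`

`CC[C:6]1=[CH:7][CH:3]=[CH:9]C1.FC[CH:2]=[O:8]>>CC[C@:6]12C[C@H:9]([CH:3]=[CH:7]1)[O:8][C@@H:2]2CF`

The pair shown is made of two reactions of a single class: each time, from left to right as drawn, a hetero-Diels-Alder reaction of a diene with a heterodienophile.

The difluoromethyl member and the fluoro member share their diene: in each, the left-hand side holds the same cyclopentadiene, with an ethyl group on C6 and double bonds C6-C7 and C3-C9, and beside it an aldehyde whose carbonyl unit is C2-O8. The right-hand side is in each case one molecule, a bicycle with bridgeheads C6 and C9. Three bridges join these two atoms: a methylene carbon, the pair C7 and C3, and the pair C2 and O8. Two bonds are new on that side, C6-C2 and C9-O8. C6-C7, C3-C9 and C2-O8 each drops to a single bond, and C7-C3 rises to a double bond. The changed group belongs to the aldehyde. Its carbonyl carbon C2 bears a methylene carbon, and on that methylene carbon the fluoro member has a fluorine atom where the difluoromethyl member has a difluoromethyl group. On the right-hand side the same methylene carbon stands on C2, now a ring atom, so on each side the changed group lies further off, one carbon removed from C2.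

A difference of 1.0 kcal/mol or less is too close to call; above that, the lower reaction energy is the more negative or less positive one; a reaction energy is, for both members, the difference between the separate, relaxed molecules of the two sides, left-hand side subtracted from right-hand side; the four numbers rest on the structures optimised at B3LYP-D3(BJ)/def2-SVP; what is compared throughout is the electronic reaction energy in the gas phase.

The difluoromethyl member has a reaction energy of -11.4 kcal/mol at B3LYP-D3(BJ)/def2-SVP, the fluoro member one of -13.3 kcal/mol; the fluoro member's reaction energy is the lower of the two, by 1.9 kcal/mol.

At B3LYP-D3(BJ)/def2-TZVP the reaction energy of the difluoromethyl member is -5.2 kcal/mol and that of the fluoro member -5.8 kcal/mol, 0.6 kcal/mol from each other: no lower member is named.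

Subtracting the difluoromethyl member's reaction energy from the fluoro member's gives the energy of a formal exchange: the fluoro member's reaction forwards, the difluoromethyl member's backwards.

As the level changes, the difluoromethyl member's reaction energy shifts by +6.2 kcal/mol, the fluoro member's by +7.5 kcal/mol; with its sign, the difference is -1.9 kcal/mol before and -0.6 kcal/mol after the change, 1.3 kcal/mol apart.

The count for this class covers 1,499 pairs built from 1,358 reactions: this change of level shifts a reaction energy by 7.2 kcal/mol and the difference within a pair by 0.5 kcal/mol, median sizes; in eight pairs out of ten the difference changes by at most 1.1 kcal/mol; 1,075 pairs can be ranked at B3LYP-D3(BJ)/def2-SVP, and at B3LYP-D3(BJ)/def2-TZVP the ranking is unchanged in 990, reversed in 3 and lost, as too close, in 82; the pairs counted for the class include this pair.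

For one more pair from the class, carry the difference at B3LYP-D3(BJ)/def2-SVP over unchanged; eight times out of ten the difference at B3LYP-D3(BJ)/def2-TZVP lies within 1.1 kcal/mol of that; in 990 of the 1,075 ranked pairs the lower member stays the same; for a single reaction energy the median shift is 7.2 kcal/mol: at least twice a difference's 0.5 kcal/mol; agreement between the two settings is counted; the accuracy of either level is a separate matter.

The rule, applied to this pair, misses by 1.3 kcal/mol, outside the 1.1 kcal/mol allowed; the fluoro member lies lower at B3LYP-D3(BJ)/def2-SVP, while at B3LYP-D3(BJ)/def2-TZVP no lower member can be named.

How often such an estimate holds was counted on some computed cases of the class; for further cases it may hold less often.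

The reaction energies are better taken from ωB97M-V/def2-TZVP, which on the same geometries gives -14.2 kcal/mol for the difluoromethyl member and -14.7 kcal/mol for the fluoro member.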